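The question is which bonds change in `S(/[CH:8]=[CH:7]/c1c(OC)cccc1OC)(=O)(Cc1cc(N)ccc1OC)=O.[cH:1]1o[cH:5][cH:9][cH:6]1>>O1[C@@H:1]2[C@H:7]([C@H:8](S(=O)(Cc3c(ccc(c3)N)OC)=O)[C@H:5]1[CH:9]=[CH:6]2)c1c(OC)cccc1OC`, what the transition state looks like and how high the barrier is.

C7-C1 and C8-C5 form, and no bond breaks as drawn. C8-C7 becomes single, C1-C6 becomes single, C9-C5 becomes single, and C6-C9 rises to a double bond. As drawn, the step is a Diels-Alder reaction.

Now the groups on the reacting atoms. C8 carries the sulfonyl group, whose other side holds a methylene linked to a ring with an amino and a methoxy group. C7 carries a phenyl ring with methoxy groups on both positions next to the point of attachment. C1 and C5 are the carbons bonded to the furan oxygen, and each of them bears one hydrogen. C7 is joined to C1 and C8 to C5, so a new ring closes, and in the product the oxygen bridges C1 and C5.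

This leaves open questions. How long are the new bonds at the transition state? Has one of them come further than the other? Which partner gives electrons?

The transition state has lengths of 2.12 Å for C7-C1 and 2.10 Å for C8-C5 at the saddle point. As a yardstick stand C7-C1 measuring 1.57 Å in the path's last minimum and C8-C5 measuring 1.57 Å at the product end of the path.

Here Wiberg bond orders and charges are those of GFN2-xTB. The new bonds appear as C7-C1 with a bond order of 0.35 in the transition state and C8-C5 with a bond order of 0.38. The drawn double bonds appear as C8-C7 with a bond order of 1.43, C1-C6 with a bond order of 1.31 and C9-C5 with a bond order of 1.30. The bond between the two inner furan carbons appears as C6-C9 with a bond order of 1.55.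

As for the electrons, in the calculation the furan has given up electron density at the saddle point, and the substrate has taken up electron density at the saddle point.

How high is the step, and where does it finish?

The origin of both geometries and energies is OrbMol v2, which is a neural network potential. The potential imitates ωB97M-V/def2-TZVPD. Geometries and energies both include a correction from a small network trained on similar steps at the potential's target DFT level. For the energies, numbers mean gas-phase electronic energy, counted from the separated molecules. The computation returns a barrier of 17.7 kcal/mol. The balance of the step is a reaction energy that comes to -12.7 kcal/mol between the isolated, relaxed molecules of the two sides. One initial conformer lies behind the barrier. The sulfonyl group on the alkene lies away from the diene (exo), and the other approach is not told here.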